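`C[Si:3](C)(C)[C@@H:1]1[CH:8]=[CH:5][CH:2]=[C:7]1F`

In the reactant a trimethylsilyl group and a hydrogen sit on C1, the one saturated carbon of a five-membered ring, and the ring neighbour C7 carries a fluorine: `C[Si:3](C)(C)[C@@H:1]1[CH:8]=[CH:5][CH:2]=[C:7]1F>>C[Si:3](C)(C)[C@H:8]1[CH:1]=[C:7](F)[CH:2]=[CH:5]1`. As drawn, from left to right, this step is a [1,5]-sigmatropic shift of a silyl group around a cyclopentadiene ring.

How is the ring built? Going round from C1, the atoms are C8, C5, C2 and C7, and C7 is bonded back to C1. C8-C5 and C2-C7 are drawn as double bonds, C5-C2 as a single bond between them, and C1-C7 as a single bond.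

What sits on the two carbons beside C1? C8 bears a hydrogen and C7 bears the fluorine. C5 and C2, the two remaining ring atoms, bear one hydrogen each.

Which bonds to silicon change? Si3-C1 breaks and Si3-C8 forms. Silicon passes from C1 to its ring neighbour C8, the one that bears hydrogen, and it keeps its three methyl groups throughout.

What becomes of the double bonds? C8-C5 drops to a single bond and C2-C7 drops to a single bond. C1-C7 rises to a double bond and C5-C2 rises to a double bond. The carbon-fluorine bond is the same on both sides of the arrow.

What is new in the product? The saturated ring carbon is now C8, bearing the trimethylsilyl group and a hydrogen. The fluorine-bearing C7 is separated from that carbon by C1, which now bears a hydrogen alone.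

Barriers from the reactant at its lowest located minimum, in electronic energy, in the gas phase, on geometries optimised at B3LYP-D3(BJ)/def2-SVP. Between M06-2X/def2-TZVP and ωB97M-V/def2-TZVP this step's barrier moves by +1.0 kcal/mol: from 14.0 kcal/mol to 15.0 kcal/mol. The 212 steps of its class computed alike show +1.0 kcal/mol in the median for that change, eight of ten between +0.7 kcal/mol and +1.1 kcal/mol: this step lies inside that span. Add the class's median to a barrier at M06-2X/def2-TZVP: in eight of ten or more of these steps the sum lay within 0.3 kcal/mol of the barrier at ωB97M-V/def2-TZVP; on a next step of the class allow for as much. For this step the sum is 15.0 kcal/mol and the barrier at ωB97M-V/def2-TZVP 15.0 kcal/mol: 0.0 kcal/mol apart, within the allowance.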